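Two ylides meet the same partner, propyne, `[CH:7]#[C:2]C`. The vinyl member starts from `C=C/[CH:3]=[N+:6](\[CH2-:5])C` and the cyano member from `[CH2-:5]/[N+:6](C)=[CH:3]\C#N`. In each ylide the nitrogen N6 carries a methyl group and joins C3 to C5. C3 bears the group that varies, vinyl in one member and cyano in the other, while C5 is a bare methylene end. C3 is itself a reacting atom: the varied group stands directly on a carbon that takes on a new bond. On the alkyne, C2 bears the methyl group and C7 bears a hydrogen. The two bonds that form are C3-C2 and C5-C7, in both members.

What should that one group do to the barrier? The forecaster reasoned that a cyano group on C3 would pull electron density out of the ylide. It argued that this would lower the highest filled orbital and make the ylide less nucleophilic. The forecaster expected a vinyl group to extend the pi system and keep that orbital high. It reasoned that propyne would respond mainly to the filled orbital of the ylide. It concluded that the vinyl member would have the lower barrier and that the gap between the two would be noticeable.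

The level is ωB97M-V/def2-TZVP//B3LYP-D3(BJ)/def2-SVP in the gas phase and the energies are given in electronic energy, unless something else is named; a barrier is counted from the separated molecules. On the order of the two members, the blind forecast that the vinyl member would have the lower barrier holds: the barrier in electronic energy above the separated molecules at ωB97M-V/def2-TZVP//B3LYP-D3(BJ)/def2-SVP in the gas phase for the cyano member, 4.6 kcal/mol, is higher than that for the vinyl member, 2.6 kcal/mol. The blind forecast of 3.0 kcal/mol for the gap by which the vinyl member would lie below the other, both barriers taken in electronic energy above the separated molecules at ωB97M-V/def2-TZVP//B3LYP-D3(BJ)/def2-SVP in the gas phase, came out 1.0 kcal/mol too large, which counts as a hit.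

How far apart does the varied group put the two barriers? In the calculation, the barrier in electronic energy above the separated molecules at ωB97M-V/def2-TZVP//B3LYP-D3(BJ)/def2-SVP in the gas phase of the vinyl member lies 2.0 kcal/mol below that of the cyano member.

What do the two transition states look like? The charges are IAO charges and the bond orders are of Wiberg's kind, in the IAO basis, at B3LYP-D3(BJ)/def2-SVP. The transition state is early in both members. The two members are about the same in the mean share of their change in bond order that the two forming bonds have made and the charge on C7, all at the transition state.

The varied group stands on C3, and C3 is one end of the new bond C3-C2. The charges at the two ends of that bond come next. At C3, the charge on C3 at the transition state of the cyano member, -0.22 e, is more negative than that at the transition state of the vinyl member, -0.14 e. At C2, the charge on C2 at the transition state of the vinyl member, -0.05 e, is more negative than that at the transition state of the cyano member, -0.02 e.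

How evenly do the bonds change in each member? The synchronicity at the transition state of the vinyl member, 0.74, is smaller than that at the transition state of the cyano member, 0.81.

Where does the step end? Both products hold a ring of five atoms: C3, C2, C7, C5 and N6. For the whole step, the reaction energy in electronic energy between the separate, relaxed molecules of the two sides at ωB97M-V/def2-TZVP//B3LYP-D3(BJ)/def2-SVP in the gas phase for the cyano member, -76.0 kcal/mol, is higher than that for the vinyl member, -81.4 kcal/mol.

One atom remains, the bare end C5, which takes on the new bond C5-C7. The charge on C5 at the transition state of the vinyl member, -0.26 e, is more negative than that at the transition state of the cyano member, -0.22 e. Does that charge go along with the barrier?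

In this pair the lower barrier in electronic energy above the separated molecules at ωB97M-V/def2-TZVP//B3LYP-D3(BJ)/def2-SVP in the gas phase goes with the more negative charge on C5 at the transition state.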